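Let us put the step on the board: `C[Se@@:4](=[O:1])[CH2:3]/[CH:2]=[CH:7]/c1ccncc1>>C[Se:4][O:1][C@@H:7](c1ccncc1)[CH:2]=[CH2:3]`.

The forecaster pictured O1 swinging over to C7 while Se4 let go of C3. As drawn, from left to right, this step is a [2,3]-sigmatropic rearrangement of an allylic sulfoxide or selenoxide (the Mislow-Evans type).

Before we go on with that line of thought, we read off what is drawn. On the left, Se4 carries O1, a methyl group and C3. C3 is joined to C2, C2 is double-bonded to C7, and C7 bears the pyridine ring. On the right, O1 is bonded to both C7 and Se4, and the double bond now lies between C2 and C3. So C7-O1 forms and C3-Se4 breaks in the same step. C2-C3 rises to a double bond, while C7-C2 and Se4-O1 each drop to a single bond. Counting round the reacting atoms O1, Se4, C3, C2 and C7, we have a ring of five atoms at the transition state.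

Now we follow the forecaster toward a barrier. The forecaster argued that carbon-selenium bonds were long and weak, so stretching C3-Se4 should cost little. It reasoned that the polar Se4-O1 bond would leave O1 nucleophilic enough to reach C7. The forecaster supposed that the pyridine ring on C7 should conjugate with partial positive character developing at that carbon and judged that this would lower the barrier, but this reasoning is probably mistaken, since the ring is electron-poor and does little to stabilise positive charge. The forecaster reasoned that a strong carbon-oxygen bond replacing a weak carbon-selenium bond would put the product below the reactant, so the transition state should not be late. The forecaster inferred a figure for the barrier from these arguments.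

For the geometry, the forecaster expected C3-Se4 to be clearly stretched at the transition state. It reasoned that C7-O1 would still be fairly long, on the mistaken premise that O1 would be attacking a carbon that was flattening as the double bond shifted, when in fact C7 starts flat and becomes tetrahedral. The forecaster concluded that both bonds would stand roughly midway between their two ends and that the transition state would be central.

Now we turn to the calculation. Unless something else is named, an energy here is a free energy (harmonic, 1 atm) at ωB97M-V/def2-TZVP on geometries from B3LYP-D3(BJ)/def2-SVP in the gas phase, and a barrier is counted from the reactant at its lowest located minimum. The path runs in one stage.

We begin with the height of the climb, where the calculation gives a barrier of 16.5 kcal/mol in free energy (harmonic, 1 atm) above the reactant at its lowest located minimum at ωB97M-V/def2-TZVP//B3LYP-D3(BJ)/def2-SVP in the gas phase. The blind forecast of 17.0 kcal/mol for the barrier in free energy (harmonic, 1 atm) above the reactant at its lowest located minimum at ωB97M-V/def2-TZVP//B3LYP-D3(BJ)/def2-SVP in the gas phase lies 0.5 kcal/mol over the calculated value and counts as a hit.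

Across the two ends of the step we have a reaction energy in free energy (harmonic, 1 atm) between the separate, relaxed molecules of the two sides at ωB97M-V/def2-TZVP//B3LYP-D3(BJ)/def2-SVP in the gas phase that comes to -12.2 kcal/mol.

Let us go to the saddle point and take the new bond. The forming bond reaches C7-O1 measuring 1.43 Å at the product end of the path, and the optimised saddle point has C7-O1 measuring 2.10 Å at the transition state. The forecast of 2.10 Å for C7-O1 is exactly the calculated value and counts as a hit.

On the other side of the ring, the breaking bond starts with C3-Se4 measuring 2.05 Å at the reactant end of the path, and the saddle point has C3-Se4 measuring 2.61 Å at the transition state. The forecast of 2.45 Å for C3-Se4 is 0.16 Å shorter than the calculated value.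

Next we write the electronic picture beside the geometry. The bond orders are of Wiberg's kind, in the IAO basis and the charges are IAO charges, at B3LYP-D3(BJ)/def2-SVP. At selenium we read a charge of 1.08 e on Se4 at the reactant end of the path and a charge of 0.72 e on Se4 at the transition state. At the carbon that selenium leaves we read a charge of -0.39 e on C3 at the reactant end of the path and a charge of -0.28 e on C3 at the transition state.

The two bonds drawn as changing show a C7-O1 bond order of 0.33 and a C3-Se4 bond order of 0.34. Around the ring we find a C2-C3 bond order of 1.50, a C7-C2 bond order of 1.40 and an Se4-O1 bond order of 1.16.

We can now place these on a scale from one end of the path to the other. C7-O1 has covered 32% of the way to its product bond order, and C3-Se4 has covered 56% of the way to its product bond order. At the transition state, C3-Se4 is further along than C7-O1. On average the two forming and breaking bonds stand at 44% of their change in bond order at the transition state. The blind forecast that the transition state would be central holds: the transition state is central.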